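I have two molecules in front of me: partner A is `C/[CH:1]=[N+:4]1\CCC(=O)[N-:3]1`, which bears C1, N3 and N4, and partner B is `[O:8]=[C:5]1CCC1`, which bears C5 and O8. I start with their frontier orbitals. Partner A has the HOMO of partner A at -5.9 eV at B3LYP-D3(BJ)/def2-SVP and the LUMO of partner A at -1.4 eV at B3LYP-D3(BJ)/def2-SVP. Partner B has the HOMO of partner B at -6.8 eV at B3LYP-D3(BJ)/def2-SVP and the LUMO of partner B at -0.8 eV at B3LYP-D3(BJ)/def2-SVP. I pair them each way round. One pairing is a gap of 5.1 eV from the HOMO of partner A to the LUMO of partner B at B3LYP-D3(BJ)/def2-SVP. The other is a gap of 5.3 eV from the HOMO of partner B to the LUMO of partner A at B3LYP-D3(BJ)/def2-SVP. I note both and move on to the structures.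

Here is the step as drawn: `C/[CH:1]=[N+:4]1\CCC(=O)[N-:3]1.C1C[C:5](=[O:8])C1>>C[C@@H:1]1[N:4]2CCC(=O)[N:3]2[O:8][C:5]12CCC2`. As drawn, from left to right, this step is a 1,3-dipolar cycloaddition of an azomethine imine to a carbonyl group. This way round is one of two ways in which these two partners could add; calculation alone does not settle which way such partners take in an experiment.

Now I read the drawing, atom by atom. C1 carries a methyl group and one hydrogen, and it is double-bonded to N4. N4 bears the positive charge and N3 the negative one. The two nitrogens are bonded to each other inside a five-membered ring, and N3 also sits next to that ring's carbonyl group. C5 is the carbonyl carbon of a four-membered ring, and O8 is its oxygen. Two bonds form: C1-C5 and N3-O8. C1-N4 drops to a single bond. C5-O8 drops to a single bond. The product gains a new five-membered ring. I have three questions. What does the saddle point look like? Which partner gives electrons? What does it cost to bend each partner into shape?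

Geometry comes first. The saddle point has lengths of 1.76 Å for C1-C5 and 2.15 Å for N3-O8 at the transition state. I set these beside the product, with a C1-C5 distance of 1.57 Å at the product end of the path and an N3-O8 distance of 1.55 Å. Lengths alone leave me short of a measure, so I turn to bond orders. The charges are IAO charges and the bond orders are of Wiberg's kind, in the IAO basis, at B3LYP-D3(BJ)/def2-SVP. Which new bond has come further? At the transition state, C1-C5 is further along than N3-O8. I read C1-C5 with a bond order of 0.67 at the transition state and N3-O8 with a bond order of 0.30. The two drawn double bonds stand at C1-N4 with a bond order of 1.11 and C5-O8 with a bond order of 1.34. Next I want the progress of each new bond. C1-C5 has covered 72% of the way to its product bond order, and N3-O8 has covered 36% of the way to its product bond order. Where does that place the saddle point on the path? The two forming bonds have made 54% of their change in bond order on average, and this is a central transition state.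

Now the electrons. Partner A has given up 0.30 e of charge at the transition state, and partner B has taken up 0.30 e of charge at the transition state.

I am ready for energies. The setting, unless another is named: free energy (low modes after Grimme, 1 M), ωB97X-D/def2-SVP//B3LYP-D3(BJ)/def2-SVP, the gas phase, with a barrier measured from the separated molecules. What does the bending cost each partner? The electronic distortion energy of partner A at B3LYP-D3(BJ)/def2-SVP in the gas phase, 26.9 kcal/mol, and that of partner B, 27.2 kcal/mol, are about the same. Against that bill I set an electronic interaction energy of -34.3 kcal/mol between the two distorted partners at the transition state at B3LYP-D3(BJ)/def2-SVP in the gas phase. How high is the climb? The calculation gives a 35.6 kcal/mol barrier above the separated molecules, in free energy (low modes after Grimme, 1 M) at ωB97X-D/def2-SVP//B3LYP-D3(BJ)/def2-SVP in the gas phase. Where does the step end? It ends with a 24.2 kcal/mol reaction energy between the separate, relaxed molecules of the two sides, in free energy (low modes after Grimme, 1 M) at ωB97X-D/def2-SVP//B3LYP-D3(BJ)/def2-SVP in the gas phase.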